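The diene `CS/[CH:2]=[CH:5]/[CH:3]=[CH2:6]` carries a methylthio group on its terminus C2, while its other terminus, C6, is an unsubstituted methylene end. The dienophile `N#C/[CH:1]=[CH:4]\C#N` bears one cyano group on each of its alkene carbons, C1 and C4, and as drawn the two groups stand on the same side of the double bond. Two bonds must form, C6-C1 and C2-C4, and they close a six-membered ring. C3-C5 rises to a double bond, and C6-C3, C5-C2 and C1-C4 each drop to a single bond. C2 and C4 become neighbours in the ring, so the methylthio group and one cyano group end up on adjacent ring atoms. This list of bond changes serves both paths, and at the transition state of each the reacting atoms form a ring of six atoms. The fork lies in the name: one path is exo and leads to `CS[C@H:2]1[CH:5]=[CH:3][CH2:6][C@H:1](C#N)[C@@H:4]1C#N`, the other is endo and leads to `CS[C@H:2]1[CH:5]=[CH:3][CH2:6][C@@H:1](C#N)[C@H:4]1C#N`. As drawn, these two products differ only in the configuration at C1 and C4.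

The forecaster reasoned that small, linear cyano groups would pay a slight penalty in the endo arrangement. Their carbon and nitrogen pi systems should overlap with the developing pi bond at C5-C3 and should stabilize the endo transition state. In the exo arrangement the cyano group on C4 was thought to be pushed toward the methylthio group on C2, at some cost in repulsion. Soft, polarizable sulfur might also feel a weak attraction to the cyano nitrogens in the endo geometry. The forecaster argued that nothing obvious would favour exo. The forecaster expected that the endo path would have the lower barrier. The forecaster reasoned that the size of the gap would depend on the cyano overlap and on the differences between the two arrangements.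

Barriers are counted from the separated molecules; unless something else is named they are given in electronic energy, in the gas phase, at ωB97M-V/def2-TZVP//B3LYP-D3(BJ)/def2-SVP. On the order of the two paths, the blind forecast that the endo path would have the lower barrier holds: the barrier in electronic energy above the separated molecules at ωB97M-V/def2-TZVP//B3LYP-D3(BJ)/def2-SVP in the gas phase on the exo path, 14.5 kcal/mol, is higher than that on the endo path, 13.2 kcal/mol. The blind forecast of 2.0 kcal/mol for the gap by which the endo path would lie below the other, both barriers taken in electronic energy above the separated molecules at ωB97M-V/def2-TZVP//B3LYP-D3(BJ)/def2-SVP in the gas phase, came out 0.7 kcal/mol too large, which counts as a hit. In the calculation the endo path is favoured over the exo path, of the paths computed, and the barrier in electronic energy above the separated molecules at ωB97M-V/def2-TZVP//B3LYP-D3(BJ)/def2-SVP in the gas phase of the endo path lies 1.3 kcal/mol below that of the exo path.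

What do the two saddle points look like? Bond orders are Wiberg bond orders in the IAO basis, at B3LYP-D3(BJ)/def2-SVP. Take the exo path: its forming bonds are C6-C1 and C2-C4, and in the optimised structure C2-C4 at the exo transition state, 2.45 Å, is longer than C6-C1, 2.05 Å. In terms of progress, at the exo transition state, C2-C4 is less advanced than C6-C1. The endo path has the same two bonds to inspect: C6-C1 at the endo transition state, 2.04 Å, is shorter than C2-C4, 2.45 Å, and C6-C1 is further along than C2-C4 at the endo transition state. Where each saddle point stands along its path is a further question: the transition state is early in both paths. Set side by side, the two paths are about the same in the C6-C1 distance, the C2-C4 distance, the share of its change in bond order that C6-C1 has made and the share of its change in bond order that C2-C4 has made, all at the transition state.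

The products come next: the reaction energy in electronic energy between the separate, relaxed molecules of the two sides at ωB97M-V/def2-TZVP//B3LYP-D3(BJ)/def2-SVP in the gas phase on the exo path, -48.5 kcal/mol, is lower than that on the endo path, -46.5 kcal/mol. A second pair of barriers remains: the barrier in electronic energy above the separated molecules at B3LYP-D3(BJ)/def2-SVP in the gas phase on the exo path, 7.6 kcal/mol, and that on the endo path, 6.7 kcal/mol, are about the same.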